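`FC(F)(F)/[C:7](=[CH:5]/[CH:3]=[CH:11]\[CH:8]=[CH2:1])[CH2:2]C(F)(F)F`

A first look at this drawing goes to one hydrogen, H2, and to the long chain it has to cross: `FC(F)(F)/[C:7](=[CH:5]/[CH:3]=[CH:11]\[CH:8]=[CH2:1])[CH2:2]C(F)(F)F>>FC(F)(F)[C:7](/[CH:5]=[CH:3]\[CH:11]=[CH:8]/[CH3:1])=[CH:2]\C(F)(F)F`. The step drawn here, read from left to right, is a [1,7]-sigmatropic hydrogen shift. On the left H2 sits on C2, a saturated carbon that also carries a trifluoromethyl group, and the neighbouring carbon C7 carries the second trifluoromethyl group. From C7 a chain of alternating double and single bonds runs through C5, C3, C11 and C8 to the methylene end, C1. On the right C1 has become the carbon of a methyl group, and C2 is a double-bond carbon that keeps its trifluoromethyl group. Seven carbons lie along the way: C2, C7, C5, C3, C11, C8 and C1. Reading across the arrow, H2-C2 breaks and H2-C1 forms. C2-C7, C5-C3 and C11-C8 each rise to a double bond, while C7-C5, C3-C11 and C8-C1 each drop to a single bond.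

The forecaster reasoned that the trifluoromethyl group on C2 would weaken the bond to H2 a little and help the hydrogen come loose. The forecaster argued that both trifluoromethyl groups would hamper the approach of C2 to C1 and would pull electron density out of the chain that has to deliver the hydrogen. It judged that these effects would roughly cancel. The barrier was expected to sit close to that of the unsubstituted parent chain, raised slightly by the two groups. The forecaster pictured a cyclic transition state with H2 bridging the two ends of the chain. The forecaster assumed a nearly symmetric passage of the hydrogen. H2 should sit almost midway between C2 and C1, with H2-C2 slightly shorter than H2-C1. Both distances should be clearly stretched beyond a normal bond to carbon. The forecaster concluded that the transition state would be central.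

Now to the calculation, and the first question for anyone planning to use this step is the height of the climb. What follows is electronic energy at PBE0-D3(BJ)/def2-SVP on geometries from B3LYP-D3(BJ)/def2-SVP in the gas phase wherever nothing else is named, with each barrier counted from the reactant at its lowest located minimum. For the passage of the hydrogen the calculation arrives at a barrier of 24.5 kcal/mol in electronic energy above the reactant at its lowest located minimum at PBE0-D3(BJ)/def2-SVP//B3LYP-D3(BJ)/def2-SVP in the gas phase. The blind forecast of 26.0 kcal/mol for the barrier in electronic energy above the reactant at its lowest located minimum at PBE0-D3(BJ)/def2-SVP//B3LYP-D3(BJ)/def2-SVP in the gas phase lies 1.5 kcal/mol over the calculated value and counts as a hit. For the step as a whole, the computed figure is a reaction energy in electronic energy between the separate, relaxed molecules of the two sides at PBE0-D3(BJ)/def2-SVP//B3LYP-D3(BJ)/def2-SVP in the gas phase that comes to 10.3 kcal/mol.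

The next question is where H2 stands at the top of the climb. The motion there comes with a single imaginary frequency of 1361i cm-1. H2-C1 makes up 48% of the stretching of the two forming and breaking bonds in the imaginary mode, and H2-C2 makes up 52% of the stretching of the two forming and breaking bonds in the imaginary mode. On the left side of the drawing the hydrogen starts with H2-C2 at 1.10 Å at the reactant end of the path. On the right side it finishes with H2-C1 at 1.11 Å at the product end of the path. The optimised structure in between has H2-C1 at 1.34 Å at the transition state. The forecast of 1.48 Å for H2-C1 is 0.14 Å longer than the calculated value. The bond that is breaking comes in with H2-C2 at 1.38 Å. The forecast of 1.40 Å for H2-C2 is 0.02 Å longer than the calculated value and counts as a hit. Side by side, H2-C1 at the transition state, 1.34 Å, is shorter than H2-C2, 1.38 Å.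

Lengths tell only part of what a chemist wants from this structure, so the bonds themselves come next. Bond orders are Wiberg bond orders in the IAO basis and charges are IAO charges, at B3LYP-D3(BJ)/def2-SVP. The two bonds to the hydrogen carry a bond order of 0.47 for H2-C1 at the transition state and a bond order of 0.42 for H2-C2. Then the chain. Of the bonds drawn double on the right, the calculation has a bond order of 1.31 for C2-C7, a bond order of 1.42 for C5-C3 and a bond order of 1.45 for C11-C8. Of the bonds drawn double on the left, it has a bond order of 1.42 for C7-C5, a bond order of 1.41 for C3-C11 and a bond order of 1.36 for C8-C1.

The charges come next, each atom taken at both points. The moving atom has 0.16 e on H2 at the reactant end of the path and 0.16 e on H2 at the transition state. The carbon giving up the hydrogen has -0.29 e on C2 at the reactant end of the path and -0.24 e on C2 at the transition state. The carbon receiving it has -0.27 e on C1 at the reactant end of the path and -0.32 e on C1 at the transition state.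

What remains is how the whole change is spread along the path. Along the path the bonds change in one stage. H2-C1 stands at 51% of its change in bond order at the transition state, and H2-C2 stands at 54% of its change in bond order. The two forming and breaking bonds have made 52% of their change in bond order on average. The pair shows a synchronicity of 0.97 at the transition state. On the look of the structure at the top, the blind forecast that the transition state would be central holds: this is a central transition state. This step's barrier is better taken from ωB97M-V/def2-TZVP, which on the same geometries gives 33.2 kcal/mol.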